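`N#Cc1ccc(-[c:2]2[n:3][n:9][n:5](-c3ccccc3)[n:4]2)cc1`

A para-cyanophenyl group sits on C2 and an unsubstituted phenyl group sits on N5 in the step `N#Cc1ccc(-[c:2]2[n:3][n:9][n:5](-c3ccccc3)[n:4]2)cc1>>N#Cc1ccc([C:2]#[N+:4][N-:5]c2ccccc2)cc1.[N:3]#[N:9]`. As drawn, from left to right, this step is a loss of dinitrogen from a 2-substituted tetrazole to a nitrile imine. The reactant is one neutral molecule built around a central ring of five atoms, one carbon and four nitrogens. Its ring atoms run in the order C2, N3, N9, N5, N4 and back to C2. C2 is the sole carbon of that ring, and its one substituent is the para-cyanophenyl group, with the cyano group at the far end of that benzene ring. N5 is the sole ring nitrogen with a substituent; N3, N9 and N4 bear none. N4 stands between C2 and N5, and N3 and N9 form the adjacent pair on the other side of the ring. The product side holds two molecules. One is the open-chain nitrile imine, drawn with a triple bond between C2 and N4, a formal positive charge on N4 and a formal negative charge on N5; these two formal charges cancel, and this molecule is neutral overall. The other is dinitrogen, made up of N3 and N9 and drawn with a triple bond between them. Two bonds are gone on the product side: C2-N3 and N5-N9. No bond on the product side joins atoms that were unbonded in the reactant. Neither product contains the central ring of the reactant. All energies are electronic energies in the gas phase; by reaction energy is meant the difference between the separate, relaxed molecules of the two sides; the geometries come from B3LYP-D3(BJ)/def2-SVP and stay the same at both levels. From B3LYP-D3(BJ)/def2-SVP to B3LYP-D3(BJ)/def2-TZVP this step's reaction energy goes from 21.8 kcal/mol to 14.8 kcal/mol: a shift of -7.0 kcal/mol. Among the 274 steps counted for this class, shifts run from -7.6 kcal/mol to -6.4 kcal/mol in eight cases of ten, with a median of -7.1 kcal/mol; this step is among those counted and lies inside that span. For a further step in this class, take 7.1 kcal/mol off its reaction energy at B3LYP-D3(BJ)/def2-SVP to estimate the one at B3LYP-D3(BJ)/def2-TZVP, with a margin of 0.7 kcal/mol (how far the span above reaches from its median); such a margin covers the move from one level to the other and says nothing of the error left at the second. Worked on this step, 21.8 kcal/mol less 7.1 kcal/mol makes 14.7 kcal/mol; at B3LYP-D3(BJ)/def2-TZVP the calculation gives 14.8 kcal/mol, a gap of 0.1 kcal/mol, inside the margin.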